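In `[CH:6]#[N+:2][NH-:1].CC(=O)O[CH:9]=[CH2:5]>>CC(=O)O[C@@H:9]1[NH:1][N:2]=[CH:6][CH2:5]1`, C6-C5 and N1-C9 have to be made, and what has to be given up is bond order, in C6-N2 and C5-C9.

The step drawn here, read from left to right, is a 1,3-dipolar cycloaddition of a nitrile imine to an alkene.

What does each molecule bring to those bonds? In the nitrile imine, C6 bears one hydrogen and is triple-bonded to N2, which carries the formal positive charge; N2 is bonded to N1, a nitrogen with one hydrogen and the formal negative charge. In the alkene, vinyl acetate, C5 is the methylene end, and C9 carries one hydrogen and the oxygen of the acetate group.

What happens to the old bonds? C6-N2 drops to a double bond, and C5-C9 drops to a single bond.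

What does the product look like? It is a five-membered ring of C9, N1, N2, C6 and C5, uncharged, and C9 is a stereocentre drawn in one configuration.

One level serves throughout, B3LYP-D3(BJ)/def2-SVP, and the energies are electronic; the zero of every barrier is the separated molecules; a solvent model enters by single points alone, on the geometries optimised in the gas phase.

The barrier of this step is 4.2 kcal/mol in the gas phase, 6.2 kcal/mol in a conductor-like polarizable continuum model of acetonitrile: a change of +2.0 kcal/mol.

Taking the 217 counted steps of the class together, the same change of medium shifts the barrier by +2.2 kcal/mol in the median, and by +1.4 kcal/mol to +3.0 kcal/mol in eight of ten; this step belongs to those counted and lies within that span.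

With a further step of the class in view, add 2.2 kcal/mol to the value in the gas phase, and the result estimates that step's barrier in the conductor-like model of acetonitrile, the margin being 0.8 kcal/mol, the span's greatest distance from the median; no error of a continuum model is in that margin, only the spread of the shift.

For the step at hand, 4.2 kcal/mol plus 2.2 kcal/mol gives 6.4 kcal/mol, beside 6.2 kcal/mol computed in the conductor-like model of acetonitrile; the two lie 0.2 kcal/mol apart, inside the margin; with nothing added the gap would be 2.0 kcal/mol.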